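`C[SiH:2](C)[CH2:1][C:5](c1c(F)c(F)c(F)c(F)c1F)=[O:6]`

Consider a case in which silicon and a carbonyl group are separated by one carbon. The silicon atom Si2 carries two methyl groups and a hydrogen atom, and it is bonded to the methylene carbon C1. That carbon is attached to the carbonyl carbon C5, which also bears a phenyl ring with fluorine on every remaining ring position and is doubly bonded to O6. The step as drawn is `C[SiH:2](C)[CH2:1][C:5](c1c(F)c(F)c(F)c(F)c1F)=[O:6]>>C[SiH:2](C)[O:6][C:5](c1c(F)c(F)c(F)c(F)c1F)=[CH2:1]`. As drawn, from left to right, this step is a 1,3-shift of a silyl group from carbon to oxygen. Si2-O6 forms and Si2-C1 breaks in the drawing, C1-C5 rises to a double bond, and C5-O6 drops to a single bond. In the product, Si2 sits on O6, and C1 is a methylene end on C5.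

How high is the saddle point that connects these two structures, and can one number describe it? In what follows, unless something else is named, an energy here is an electronic energy at ωB97M-V/def2-TZVP on geometries from B3LYP-D3(BJ)/def2-SVP in the gas phase, and a barrier is counted from the reactant at its lowest located minimum. For this saddle point, the calculation finds a barrier in electronic energy above the reactant at its lowest located minimum at ωB97M-V/def2-TZVP//B3LYP-D3(BJ)/def2-SVP in the gas phase that comes to 33.1 kcal/mol.

What happens to that figure once vibrations enter? The zero-point term comes next, and with it the step has a barrier in electronic energy with zero-point energy above the reactant at its lowest located minimum at ωB97M-V/def2-TZVP//B3LYP-D3(BJ)/def2-SVP in the gas phase that comes to 32.1 kcal/mol. The thermal terms of the enthalpy are the following stage, which brings a barrier in enthalpy above the reactant at its lowest located minimum at ωB97M-V/def2-TZVP//B3LYP-D3(BJ)/def2-SVP in the gas phase that comes to 31.7 kcal/mol.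

The next kind of barrier is the one that transition state theory places in the exponent of a step's rate constant: the reversible work of taking the reactant to the saddle point at fixed temperature and pressure. The harmonic treatment of all vibrations yields a barrier in free energy (harmonic, 1 atm) above the reactant at its lowest located minimum at ωB97M-V/def2-TZVP//B3LYP-D3(BJ)/def2-SVP in the gas phase that comes to 32.8 kcal/mol. Two further choices remain open. Treating the low modes by Grimme's scheme, the calculation arrives at a barrier in free energy (low modes after Grimme, 1 atm) above the reactant at its lowest located minimum at ωB97M-V/def2-TZVP//B3LYP-D3(BJ)/def2-SVP in the gas phase that comes to 32.6 kcal/mol. Turning to the standard state, the harmonic treatment has a barrier in free energy (harmonic, 1 M) above the reactant at its lowest located minimum at ωB97M-V/def2-TZVP//B3LYP-D3(BJ)/def2-SVP in the gas phase that comes to 32.8 kcal/mol. Both choices made at once give a barrier in free energy (low modes after Grimme, 1 M) above the reactant at its lowest located minimum at ωB97M-V/def2-TZVP//B3LYP-D3(BJ)/def2-SVP in the gas phase that comes to 32.6 kcal/mol.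

Where does the step lead, once the silyl group has reached O6? The path has a reaction energy of -11.4 kcal/mol in electronic energy between the minima at the two ends of the path at ωB97M-V/def2-TZVP//B3LYP-D3(BJ)/def2-SVP in the gas phase. It also has a reaction energy of -8.7 kcal/mol in electronic energy between the minima at the two ends of the path at B3LYP-D3(BJ)/def2-SVP in the gas phase.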